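`COC(C)(O)[CH:8](C)[C:7]#[N:4]`

Take the reactant as drawn and start at C8: it carries a hydrogen, a methyl group and a cyano group, whose carbon is C7 and whose nitrogen is N4. Next to C8 stands a carbon with a methoxy group, a hydroxyl group and a second methyl group. The reaction as drawn is `COC(C)(O)[CH:8](C)[C:7]#[N:4]>>COC(C)(O)[CH:8](C)[N+:4]#[C-:7]`. This step is classed by the bonds that change in it: a carbon-nitrogen bond forms and a carbon-carbon bond breaks; the other members are steps that start from one molecule, taken from two public data sets and computed anew, that share this pattern. Of a structure only the changing bonds, and which of them have an atom in common, decide on membership; 10 non-hydrogen atoms is the largest member's size. What do you have on the left of the arrow? One neutral open-chain molecule, with no ring and no formal charge on any atom. C7 is the atom bonded to C8, and N4 is bonded to C7 alone. Which atom is bonded to C8 on the right? Read the labels and you find N4 there. How many bonds change? Two, and C8 is the atom they have in common: C8-C7 breaks and C8-N4 forms, so the two-atom unit is attached by its other end. What is new in the product? An isocyano group on C8: N4 now bears C8 and C7 and a formal positive charge, while C7, bonded to N4 alone, is the terminal atom and has a formal negative charge. The geometries come from B3LYP-D3(BJ)/def2-SVP; the barriers, electronic energies in the gas phase, count from the minimum at the reactant end of the path. 63.6 kcal/mol at B3LYP/def2-SVP, 63.2 kcal/mol at B3LYP-D3(BJ)/def2-SVP: this step's barrier moves by -0.4 kcal/mol between the two. For that change the class's median is -0.3 kcal/mol over 297 steps computed alike; eight of ten lie between -1.0 kcal/mol and +0.4 kcal/mol; this step lies inside that span. A small median move, -0.3 kcal/mol: the allowance is what to mind; for a next step of this class computed alike, add the class's median to its barrier at B3LYP/def2-SVP and allow 0.7 kcal/mol either way for the barrier at B3LYP-D3(BJ)/def2-SVP: it held in eight of ten or more of these steps. With nothing added this step's barrier at B3LYP/def2-SVP lies 0.4 kcal/mol from the one at B3LYP-D3(BJ)/def2-SVP; the class's median brings it to 63.3 kcal/mol, which is 0.1 kcal/mol off: within the allowance. This step belongs to the 297 steps counted.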